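`CC[n:8]1[n:4][n:5][c:7](C)[n:2]1`

The five-membered ring carries two substituents: the ethyl group sits on N8 and the methyl group on C7. N8 is bonded to N4 and N2, and C7 is bonded to N5 and N2, so N2 stands between the two substituted ring atoms. The step as drawn is `CC[n:8]1[n:4][n:5][c:7](C)[n:2]1>>CC[N-:8][N+:2]#[C:7]C.[N:4]#[N:5]`. As drawn, from left to right, this step is a loss of dinitrogen from a 2,5-disubstituted tetrazole to a nitrile imine. C7-N5 and N8-N4 break, N4 and N5 leave as dinitrogen, and C7, N2 and N8 remain as an open chain. In that chain N2 bears a positive and N8 a negative formal charge.

The forecaster reasoned that dinitrogen would be a very stable product and the driving force. The forecaster judged that the loss of the ring's stabilization would oppose this, and that a charge-separated dipole would be a high-energy product. It reasoned that the methyl and ethyl groups would not spread the charges, so it expected the step to be uphill in electronic energy. The forecaster expected the barrier to lie above the reaction energy, since the saddle point would have lost the ring's stabilization while the nitrogen triple bond would be only partly formed.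

Two quantities now need values, and one convention serves for both: barriers are counted from the minimum at the reactant end of the path; unless something else is named they are given in electronic energy, in the gas phase, at ωB97M-V/def2-TZVP//B3LYP-D3(BJ)/def2-SVP. For the climb to the saddle point, the calculation finds a barrier in electronic energy above the minimum at the reactant end of the path at ωB97M-V/def2-TZVP//B3LYP-D3(BJ)/def2-SVP in the gas phase that comes to 51.7 kcal/mol. The blind forecast of 42.0 kcal/mol for the barrier in electronic energy above the minimum at the reactant end of the path at ωB97M-V/def2-TZVP//B3LYP-D3(BJ)/def2-SVP in the gas phase lies 9.7 kcal/mol under the calculated value. Between the two ends of the path lies a reaction energy in electronic energy between the minima at the two ends of the path at ωB97M-V/def2-TZVP//B3LYP-D3(BJ)/def2-SVP in the gas phase that comes to 27.4 kcal/mol. The blind forecast of 21.0 kcal/mol for the reaction energy in electronic energy between the minima at the two ends of the path at ωB97M-V/def2-TZVP//B3LYP-D3(BJ)/def2-SVP in the gas phase lies 6.4 kcal/mol under the calculated value.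

The saddle point stays the same while the kind of energy changes. With zero-point energy included, the path has a barrier in electronic energy with zero-point energy above the minimum at the reactant end of the path at ωB97M-V/def2-TZVP//B3LYP-D3(BJ)/def2-SVP in the gas phase that comes to 47.9 kcal/mol. Enthalpy gives a barrier in enthalpy above the minimum at the reactant end of the path at ωB97M-V/def2-TZVP//B3LYP-D3(BJ)/def2-SVP in the gas phase that comes to 48.5 kcal/mol. The harmonic treatment then yields a barrier in free energy (harmonic, 1 atm) above the minimum at the reactant end of the path at ωB97M-V/def2-TZVP//B3LYP-D3(BJ)/def2-SVP in the gas phase that comes to 47.7 kcal/mol. Treating the low modes after Grimme gives a barrier in free energy (low modes after Grimme, 1 atm) above the minimum at the reactant end of the path at ωB97M-V/def2-TZVP//B3LYP-D3(BJ)/def2-SVP in the gas phase that comes to 47.4 kcal/mol. The standard state of a free energy for a dissolved species is the fixed reference concentration to which every species is referred. On that reference the harmonic treatment yields a barrier in free energy (harmonic, 1 M) above the minimum at the reactant end of the path at ωB97M-V/def2-TZVP//B3LYP-D3(BJ)/def2-SVP in the gas phase that comes to 47.7 kcal/mol. The low-mode treatment on that reference gives a barrier in free energy (low modes after Grimme, 1 M) above the minimum at the reactant end of the path at ωB97M-V/def2-TZVP//B3LYP-D3(BJ)/def2-SVP in the gas phase that comes to 47.4 kcal/mol.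

The geometries can also be kept while the electronic energy is evaluated anew: the barrier in electronic energy above the minimum at the reactant end of the path in the gas phase, always with the saddle point and the minima on both sides as optimised at B3LYP-D3(BJ)/def2-SVP, comes to 44.7 kcal/mol at B3LYP-D3(BJ)/def2-SVP, 43.8 kcal/mol at B3LYP/6-31G(d), 51.1 kcal/mol at PBE0-D3(BJ)/def2-TZVP, 52.2 kcal/mol at ωB97X-D/def2-TZVP and 51.7 kcal/mol at ωB97M-V/def2-TZVP. Set against B3LYP-D3(BJ)/def2-SVP, B3LYP/6-31G(d)//B3LYP-D3(BJ)/def2-SVP moves the barrier, counted from the minimum at the reactant end of the path, by 0.9 kcal/mol, which counts as about the same, both in electronic energy in the gas phase. Set against B3LYP-D3(BJ)/def2-SVP, PBE0-D3(BJ)/def2-TZVP//B3LYP-D3(BJ)/def2-SVP raises the barrier, counted from the minimum at the reactant end of the path, by 6.4 kcal/mol, both in electronic energy in the gas phase. Set against B3LYP-D3(BJ)/def2-SVP, ωB97X-D/def2-TZVP//B3LYP-D3(BJ)/def2-SVP raises the barrier, counted from the minimum at the reactant end of the path, by 7.5 kcal/mol, both in electronic energy in the gas phase.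

Continuum solvent comes last. Going from the gas phase to a conductor-like polarizable continuum model of toluene at B3LYP-D3(BJ)/def2-SVP, in electronic energy, raises the barrier, counted from the minimum at the reactant end of the path, by 1.5 kcal/mol. Going from the gas phase to the SMD (solvation model based on density) continuum model of toluene at B3LYP-D3(BJ)/def2-SVP, in electronic energy, raises the barrier, counted from the minimum at the reactant end of the path, by 2.2 kcal/mol. Going from the gas phase to a conductor-like polarizable continuum model of acetonitrile at B3LYP-D3(BJ)/def2-SVP, in electronic energy, raises the barrier, counted from the minimum at the reactant end of the path, by 2.5 kcal/mol. Going from the gas phase to the SMD (solvation model based on density) continuum model of acetonitrile at B3LYP-D3(BJ)/def2-SVP, in electronic energy, raises the barrier, counted from the minimum at the reactant end of the path, by 3.4 kcal/mol.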